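How do I reason through the step `O=C1N([C@@H](c2ccc(OC)cc2)C[C:5]1=[CH2:8])C.C[C:9](C)C>>c1cc(ccc1[C@H]1C[C:5](C(=O)N1C)[CH2:8][C:9](C)(C)C)OC`, and how high is its barrier?

Begin with the bonds. C8-C9 forms, and this is the one new bond in the drawing. C8-C5 becomes single, and no bond is drawn as breaking. As drawn, the step is an addition of a carbon radical at the unsubstituted end of an alkene that bears a carbonyl group.

Now look at what sits on the reacting atoms. C8 is a bare methylene carbon with two hydrogens. C5 is a ring atom, bonded to C8, to the carbonyl carbon and to the ring methylene carbon. C9 is the radical carbon of the tert-butyl radical, and it carries three methyl groups. The ring itself has five atoms, with a methyl group on its nitrogen and a methoxyphenyl group on the carbon beside that nitrogen. In the product, C5 is drawn as the radical carbon, and C8 links it to C9.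

Two questions open up about the transition state. How far apart are C8 and C9 there? And how much has C8-C5 changed from its drawn double bond?

The calculation locates C8-C9 at 2.33 Å in the transition structure and C8-C5 at 1.35 Å at the saddle. Beside these, the drawn double bond appears as C8-C5 at 1.32 Å in the path's first minimum, and the two single bonds at C8 appear as C8-C5 at 1.48 Å at the path's product end and C8-C9 at 1.55 Å at the product end of the path.

With the geometry in hand, we can turn to the energy. Here, the zero is the complex of the two partners, with gas-phase free energy (298 K, 1 atm, Grimme's treatment of low modes). The energies and structures are those of OrbMol v2, a neural network potential.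

How large is the barrier, then? The addition of C9 to C8 has a barrier of 4.7 kcal/mol. And where does the step finish? Its balance is a reaction energy that comes to -22.7 kcal/mol from start to end of the path. The start is one located arrangement of the partners, in one conformer, which need not be the lowest. The potential imitates ωB97M-V in def2-TZVPD.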